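Looking at the two structures, the forecaster thought at once of a ring closure in which both new bonds would be made in a single event. What the drawings show is plain enough. Partner A is `[CH2:3]=[CH:5]/[CH:6]=[CH:2]/Br`, which bears C2, C3, C5 and C6, and partner B is `[CH2:8]=[CH:4]C(=O)NC`, which bears C4 and C8. Partner A is a chain of four carbons with bromine on C2 and a free methylene end at C3. Partner B has the methylamide group on C4 and a free methylene end at C8. The full change is `Br/[CH:2]=[CH:6]/[CH:5]=[CH2:3].CNC(=O)[CH:4]=[CH2:8]>>CNC(=O)[C@H:4]1[CH2:3][CH:5]=[CH:6][C@H:2](Br)[CH2:8]1`. C3-C4 forms and C2-C8 forms, so a six-membered carbon ring closes. In the drawn product C5-C6 rises to a double bond, while C3-C5, C6-C2 and C4-C8 each drop to a single bond.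

Now the reasoning behind the guesses, kept short for my own later use. The forecaster reasoned that the amide group would pull down the empty orbital of the alkene and would make C8 the more electrophilic of its two carbons. It reasoned that bromine would act as a weak donor through its lone pair and would push the electron density of the four-carbon chain toward C3. The forecaster judged that the pairing asked about would join the ends the other way round from the best match, and that this should cost some extra energy. The forecaster also expected the exo approach to give up a small stabilisation. The forecaster concluded that the barrier should fall in the range usual for a pair of this moderately activated kind. On geometry, the forecaster argued that the mismatch of the ends should make the two forming bonds more alike in length. It still expected the bond to C8 to be the shorter of the two. The forecaster thought that both distances would be typical of a saddle point lying midway along the path, so the position would be called central.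

On to the calculation, geometry before energy. The reacting atoms form a ring of six atoms at the transition state, exo and with the amide carbonyl group s-cis to the C4-C8 double bond, and the optimised saddle point carries a single imaginary frequency of 490i cm-1. Of the two new bonds, I take the one at the amide-bearing carbon as my starting point: the optimised structure has C3-C4 measuring 2.36 Å at the transition state. For that distance, the forecast of 2.28 Å for C3-C4 came out 0.08 Å too short, which counts as a hit. The bond at the bromine-bearing carbon comes next, and the saddle point shows C2-C8 measuring 2.14 Å. The forecast of 2.22 Å for C2-C8 came out 0.08 Å too long, which counts as a hit.

How far have the bonds come at that point? A note on definitions: bond orders are Wiberg bond orders in the IAO basis and charges are IAO charges, at B3LYP-D3(BJ)/def2-SVP. In those terms C3-C4 has covered 31% of the way to its product bond order at the transition state, and C2-C8 has covered 40% of the way to its product bond order. Over the pair, the two forming bonds have made 35% of their change in bond order on average. Along the whole route, along the path the bonds change in one stage. As to where the saddle point lies on the path, the blind forecast that the transition state would be central does not hold: the saddle point is early.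

Charge flow between the two molecules is the next thing I wanted noted: partner A has given up 0.03 e of charge at the transition state, and partner B has taken up 0.03 e of charge at the transition state. On the orbital side, the gap from the HOMO of partner A to the LUMO of partner B at B3LYP-D3(BJ)/def2-SVP, 5.5 eV, and the gap from the HOMO of partner B to the LUMO of partner A at B3LYP-D3(BJ)/def2-SVP, 5.6 eV, are about the same.

Last, the energies. Convention for these notes: unless something else is named, an energy here is an electronic energy at PBE0-D3(BJ)/def2-TZVP on geometries from B3LYP-D3(BJ)/def2-SVP in the gas phase, and a barrier is counted from the separated molecules. The splitting of the climb into its parts is worth keeping: the 18.8 kcal/mol of electronic energy to distort partner A, the 9.0 kcal/mol of electronic energy to distort partner B and the electronic interaction energy of -17.0 kcal/mol between them add up to the barrier of 10.8 kcal/mol in electronic energy above the separated molecules at B3LYP-D3(BJ)/def2-SVP in the gas phase. For the whole reaction the computed result is a -53.7 kcal/mol reaction energy in electronic energy between the separate, relaxed molecules of the two sides at PBE0-D3(BJ)/def2-TZVP//B3LYP-D3(BJ)/def2-SVP in the gas phase. The refined single points leave a barrier in electronic energy above the separated molecules at PBE0-D3(BJ)/def2-TZVP//B3LYP-D3(BJ)/def2-SVP in the gas phase that comes to 11.7 kcal/mol. Regarding the height of that climb, the blind forecast of 20.5 kcal/mol for the barrier in electronic energy above the separated molecules at PBE0-D3(BJ)/def2-TZVP//B3LYP-D3(BJ)/def2-SVP in the gas phase came out 8.8 kcal/mol too high.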